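Every bond stays in place across this step, and the start and the end share one drawing. Here is the compound, and this note follows a single turn of it: `CC(C)C[NH:1][c:4]1nc2ccc[cH:3][c:2]2[n:10]1-[c:6]1[c:5]([OH:9])ccc[cH:8]1`

A neural network potential, OrbMol v2, supplied both geometries and energies.

One half is a benzene ring fused to a five-membered ring holding two nitrogens. The other half is a lone benzene ring, joined to that five-membered ring by the single bond N10-C6. An isobutyl chain hangs from N1, out at the end of its own short arm.

What happens here is a rotation about the bond between two aromatic rings, by way of the flat form.

Around N10-C6, C2 belongs to a fused ring, C4 bears a nitrogen substituent, C8 bears a hydrogen and C5 bears a hydroxy group. Going through the plane brings C4 past C8 and C2 past C5.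

That leaves several questions for the drawing to pose. How far from the plane do the two halves sit at rest, and how far toward it does the turn bring them? Does the bond N10-C6 stretch on the way, and does the angle at N10 open as the edges go by? On each edge, which atoms come nearest each other? What does the whole passage cost, and does the end sit level with the start?

Take the three points along the path in turn. At the transition state the twist about N10-C6 comes to 16°; it is about 65° in the first minimum and about 70° in the second minimum. At the transition state the dihedral angle C4-N10-C6-C5 comes to 161°. In the first minimum N10-C6 is 1.42 Å, at the transition state 1.44 Å, in the second minimum 1.42 Å. In the first minimum the angle C2-N10-C6 is 125°, at the transition state 128°, in the second minimum 125°.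

The potential's training target was ωB97M-V/def2-TZVPD, which it reproduces approximately.

Now look at the edges, where the passing groups meet. Where C4 passes C8, N1···H8 closes to 2.06 Å at the transition state. On the edge where C2 faces C5, the closest contact at the transition state is H3···O9 at 2.16 Å.

That settles the shape, and the energies come next.

Read electronic energy, gas phase, counted from the starting form.

The turn crosses a 20.4 kcal/mol barrier.

Only one starting conformer was followed.

The end lies at 0.9 kcal/mol against the start, which counts as level.

The passage with C4 facing C5 was not computed.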